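Which of the four cycloaddition paths open to `C=CC[N+](=C)[O-]` and `C/C=C/[N+](=O)[O-]` has the lowest barrier, and what sets their transition states apart?

In `C=CC[N+:3](=[CH2:5])[O-:4]` the allyl group sits on N3, the positively charged atom. N3 also carries the negatively charged O4 and the unsubstituted methylene end C5. In `C/[CH:7]=[CH:6]/[N+](=O)[O-]` the nitro group sits on C6 and the methyl group on C7, the two atoms of the double bond. Each path joins O4 and C5 to the two alkene carbons through two new bonds, and a five-membered ring closes.

The fork lies in which end goes where. In one pair of paths, named nitro-bearing carbon at carbon, C5-C6 and O4-C7 form: `C=CC[N+:3](=[CH2:5])[O-:4].C/[CH:7]=[CH:6]/[N+](=O)[O-]>>C=CC[N:3]1[CH2:5][C@@H:6]([N+](=O)[O-])[C@H:7](C)[O:4]1`. In the other pair, named nitro-bearing carbon at oxygen, C5-C7 and O4-C6 form: `C=CC[N+:3](=[CH2:5])[O-:4].C/[CH:7]=[CH:6]/[N+](=O)[O-]>>C=CC[N:3]1[CH2:5][C@H:7](C)[C@@H:6]([N+](=O)[O-])[O:4]1`. In all four, C5-N3 and C6-C7 drop to a single bond. Within each pair the two paths go by the names exo and endo. The pair at carbon is drawn as leading to `C=CCN1C[C@@H]([N+](=O)[O-])[C@H](C)O1` on the exo path and to `C=CCN1C[C@H]([N+](=O)[O-])[C@@H](C)O1` on the endo path, and the pair at oxygen has `C=CCN1C[C@H](C)[C@@H]([N+](=O)[O-])O1` as drawn product on both. The two products drawn for the pair at carbon are mirror images, and since the reactants are achiral, each path of that pair gives both.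

The forecaster reasoned that the nitro group would polarise the alkene and leave C7 the electrophilic site. It reasoned that O4 would be the more nucleophilic end of the dipole and that O4 should pair with C7 and C5 with C6. The forecaster argued that both paths at carbon should lie well below both paths at oxygen, because the latter would be mismatched in polarity and would put the methyl group under greater pressure. For the pair at carbon, the forecaster expected that endo would lie below exo, because the nitro group could interact favourably with the dipole. For the pair at oxygen, the forecaster judged that exo would lie below endo, because the endo nitro group would press against the allyl group.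

What follows is electronic energy at ωB97M-V/def2-TZVP on geometries from B3LYP-D3(BJ)/def2-SVP in the gas phase wherever nothing else is named, with each barrier counted from the separated molecules. As to the four barriers, the blind forecast that the barriers would rise in the order the endo nitro-bearing carbon at carbon path, the exo nitro-bearing carbon at carbon path, the exo nitro-bearing carbon at oxygen path and the endo nitro-bearing carbon at oxygen path holds as far as the calculation tells them apart: in rising order of the barrier in electronic energy above the separated molecules at ωB97M-V/def2-TZVP//B3LYP-D3(BJ)/def2-SVP in the gas phase: the endo nitro-bearing carbon at carbon path, 2.8 kcal/mol; the exo nitro-bearing carbon at carbon path, 6.4 kcal/mol; the exo nitro-bearing carbon at oxygen path, 9.2 kcal/mol, and the endo nitro-bearing carbon at oxygen path, 9.3 kcal/mol, about the same.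

What do the saddle points look like? At each transition state the reacting atoms form a ring of five atoms. For the two paths that join C5 to C6, the optimised structures have C5-C6 at 2.27 Å and O4-C7 at 1.94 Å at the transition state of the exo nitro-bearing carbon at carbon path and C5-C6 at 2.21 Å and O4-C7 at 1.93 Å at the transition state of the endo nitro-bearing carbon at carbon path. For the two paths that join C5 to C7, the optimised structures have C5-C7 at 2.00 Å and O4-C6 at 2.22 Å at the transition state of the exo nitro-bearing carbon at oxygen path and C5-C7 at 2.04 Å and O4-C6 at 2.20 Å at the transition state of the endo nitro-bearing carbon at oxygen path.

Now the exo and endo pair that joins C5 to C6. Here the endo nitro-bearing carbon at carbon path is favoured over the exo nitro-bearing carbon at carbon path, of the paths computed, and the barrier in electronic energy above the separated molecules at ωB97M-V/def2-TZVP//B3LYP-D3(BJ)/def2-SVP in the gas phase of the endo nitro-bearing carbon at carbon path lies 3.6 kcal/mol below that of the exo nitro-bearing carbon at carbon path. Across the fork, the barrier in electronic energy above the separated molecules at ωB97M-V/def2-TZVP//B3LYP-D3(BJ)/def2-SVP in the gas phase of the endo nitro-bearing carbon at carbon path lies 6.4 kcal/mol below that of the exo nitro-bearing carbon at oxygen path.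

How far have the new bonds come at each saddle point? Bond orders are Wiberg bond orders in the IAO basis, at B3LYP-D3(BJ)/def2-SVP. C5-C6 has made 34% of its change in bond order at the transition state of the exo nitro-bearing carbon at carbon path, and O4-C7 has made 46% of its change in bond order. C5-C6 has made 34% of its change in bond order at the transition state of the endo nitro-bearing carbon at carbon path, and O4-C7 has made 46% of its change in bond order. C5-C7 has made 49% of its change in bond order at the transition state of the exo nitro-bearing carbon at oxygen path, and O4-C6 has made 26% of its change in bond order. C5-C7 has made 49% of its change in bond order at the transition state of the endo nitro-bearing carbon at oxygen path, and O4-C6 has made 28% of its change in bond order.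

Where on the way does each transition state stand? The transition state of the exo nitro-bearing carbon at carbon path is central, and the transition state of the endo nitro-bearing carbon at carbon path is central. The transition state of the exo nitro-bearing carbon at oxygen path is early, and the transition state of the endo nitro-bearing carbon at oxygen path is early. For the two paths that join C5 to C7, the bonds can also be set against each other: at the transition state of the exo nitro-bearing carbon at oxygen path, C5-C7 is further along than O4-C6, and C5-C7 is further along than O4-C6 at the transition state of the endo nitro-bearing carbon at oxygen path.

What do the products show? In rising order of the reaction energy in electronic energy between the separate, relaxed molecules of the two sides at ωB97M-V/def2-TZVP//B3LYP-D3(BJ)/def2-SVP in the gas phase: the endo nitro-bearing carbon at carbon path, -37.6 kcal/mol, and the endo nitro-bearing carbon at oxygen path, -37.5 kcal/mol, and the exo nitro-bearing carbon at oxygen path, -36.7 kcal/mol, about the same; the exo nitro-bearing carbon at carbon path, -34.7 kcal/mol. The gap between the mirror-image products of the pair at carbon can only come from the conformers computed.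

The two saddle points that join C5 to C6 also have energies at the level of their geometries, where the calculation has a -3.0 kcal/mol barrier in electronic energy above the separated molecules at B3LYP-D3(BJ)/def2-SVP in the gas phase on the endo nitro-bearing carbon at carbon path beside a 1.5 kcal/mol barrier in electronic energy above the separated molecules at B3LYP-D3(BJ)/def2-SVP in the gas phase on the exo nitro-bearing carbon at carbon path.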